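The forecaster could see the two structures and the list of bonds that change, and it could see no number of the calculation. No energy, no distance and no charge would have been in view. The step as drawn is `CC(C)(C)Oc1cc[n:9][c:1]([N:6]=[N+:8]=[N-:2])c1>>CC(C)(C)Oc1cc[n:9]2[c:1](c1)[n:6][n:8][n:2]2`.

What do the drawn structures say? On the left stands a six-membered ring with one ring nitrogen, N9. C1 sits next to N9 and carries a chain of three nitrogens, N6, N8 and N2, with N2 at its free end. A tert-butoxy group sits on the ring carbon opposite N9. On the right N2 is bonded to N9, so the bond N9-N2 forms and the chain is tied back onto the ring. The product has a five-membered ring fused to the six-membered ring. That new ring holds four nitrogens and one carbon.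

The step drawn here, read from left to right, is an azide-tetrazole ring closure.

How high should the barrier be? The forecaster reasoned that N9 would attack N2 as an internal nucleophile. It assumed a concerted closure of pericyclic character. The forecaster expected the barrier to be set mainly by the cost of bending the azide and by how nucleophilic N9 would be. The forecaster reasoned that the oxygen of the tert-butoxy group would push electron density through the ring onto N9, and that this would make N9 a better donor. It expected a barrier somewhat below that of an unsubstituted azidopyridine. The forecaster judged that the cost of deforming the azide would remain, and that the start from the lowest conformer would add to it.

How far apart should N9 and N2 stand at the saddle point? The forecaster pictured the azide as appreciably bent by then. It expected the two nitrogens to be within bonding reach, with the new bond still unfinished.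

What should the transition state look like? The forecaster reasoned that the bending and the charge redistribution would be partway done, with the bond itself only partly formed. It concluded that the transition state would be central.

What does the calculation locate between the two ends? It finds a saddle point with a single imaginary frequency of 262i cm-1, and the path runs in one stage.

Now the distance in question. The closed ring has N9-N2 at 1.36 Å at the product end of the path. The saddle point itself has N9-N2 at 1.99 Å at the transition state. The forecast of 1.95 Å for N9-N2 is 0.04 Å shorter than the calculated value and counts as a hit.

Next come the bonds at that point. By bond order is meant the Wiberg bond order in the IAO basis, by charge the IAO charge, at B3LYP-D3(BJ)/def2-SVP. The three changing bonds show an N9-N2 bond order of 0.44 at the transition state, a C1-N6 bond order of 1.17 and an N8-N2 bond order of 2.09. N9-N2 has made 37% of its change in bond order. The blind forecast that the transition state would be central does not hold: the saddle point is early.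

The atoms at the two ends of the new bond carry charges as well. The path begins with N9 with a charge of -0.34 e at the reactant end of the path and has N9 with a charge of -0.21 e at the transition state. The other end of the bond begins with N2 with a charge of -0.14 e at the reactant end of the path and has N2 with a charge of -0.08 e at the transition state.

What does the closure cost? What follows is free energy (low modes after Grimme, 1 M) at ωB97M-V/def2-TZVP on geometries from B3LYP-D3(BJ)/def2-SVP in the gas phase wherever nothing else is named, with each barrier counted from the reactant at its lowest located minimum. For the step as a whole the calculation gives a reaction energy of -2.6 kcal/mol in free energy (low modes after Grimme, 1 M) between the separate, relaxed molecules of the two sides at ωB97M-V/def2-TZVP//B3LYP-D3(BJ)/def2-SVP in the gas phase.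

The surrounding medium is the next question. Going from the gas phase to a conductor-like polarizable continuum model of toluene at B3LYP-D3(BJ)/def2-SVP, in electronic energy, moves the barrier, counted from the reactant at its lowest located minimum, by 0.6 kcal/mol, which counts as about the same. Going from the gas phase to the SMD (solvation model based on density) continuum model of toluene at B3LYP-D3(BJ)/def2-SVP, in electronic energy, lowers the barrier, counted from the reactant at its lowest located minimum, by 1.3 kcal/mol. Going from the gas phase to a conductor-like polarizable continuum model of acetonitrile at B3LYP-D3(BJ)/def2-SVP, in electronic energy, lowers the barrier, counted from the reactant at its lowest located minimum, by 1.2 kcal/mol. Going from the gas phase to the SMD (solvation model based on density) continuum model of acetonitrile at B3LYP-D3(BJ)/def2-SVP, in electronic energy, lowers the barrier, counted from the reactant at its lowest located minimum, by 2.0 kcal/mol.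

The last question is the height of the climb across the methods. Here, with the saddle point and the minima on both sides kept as optimised at B3LYP-D3(BJ)/def2-SVP, the barrier in free energy (low modes after Grimme, 1 M) above the reactant at its lowest located minimum in the gas phase comes to 20.1 kcal/mol at B3LYP-D3(BJ)/def2-SVP, 20.1 kcal/mol at B3LYP-D3(BJ)/def2-TZVP, 19.7 kcal/mol at PBE0-D3(BJ)/def2-TZVP, 21.4 kcal/mol at ωB97X-D/def2-SVP and 19.7 kcal/mol at ωB97M-V/def2-TZVP. On that height, the blind forecast of 23.0 kcal/mol for the barrier in free energy (low modes after Grimme, 1 M) above the reactant at its lowest located minimum at ωB97M-V/def2-TZVP//B3LYP-D3(BJ)/def2-SVP in the gas phase lies 3.3 kcal/mol over the calculated value.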